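The bonds at issue in `C(n1cc(C#N)c2c1ncn[c:9]2[O-:4])OCC.C=C[CH2:5][Br:6]>>c1n[c:9](c2c(n(cc2C#N)COCC)n1)[O:4][CH2:5]C=C.[Br-:6]` are O4-C5, which forms, and C5-Br6, which breaks. As drawn, the step is an SN2 attack on an alkyl halide by an aryloxide. In the reactants O4 is the formally negative oxygen on ring carbon C9 of the substrate, and C5 is the methylene carbon of the allyl bromide, bonded to Br6. In the products O4 is bonded to C9 and to C5, and Br6 stands alone as bromide. The substrate has a five-membered ring fused to a six-membered ring, and the five-membered ring carries a cyano group and an ethoxymethyl group; neither group holds a bond that the drawn equation changes. One saddle point stands between these two sides. How high does it stand? Does its number change with the kind of energy quoted, and with the zero from which it is counted? Throughout, barriers start from the isolated molecules, as gas-phase electronic energy, if nothing else is said. The source of both energies and geometries is a neural network potential, OrbMol v2. In the calculation the saddle point stands at a 4.0 kcal/mol barrier in electronic energy above the isolated molecules. Free energy comes next, with its low modes treated after Grimme. That treatment places each vibration between an oscillator and a free rotor, closer to the rotor the softer the vibration. Free energy (1 atm, 298 K, low modes after Grimme) in place of electronic energy lifts the barrier from the isolated molecules by 13.3 kcal/mol. The saddle point then stands at a 17.3 kcal/mol barrier in free energy above the separate molecules. The second question concerns the zero. The reactant side offers two: the separate molecules, and the two partners lying together in one minimum. Counting from the complex of the two partners instead of the separated molecules puts 11.9 kcal/mol on the electronic barrier. The same saddle point also carries a 15.9 kcal/mol barrier in electronic energy above the two partners' complex. Its figure in free energy is a 16.8 kcal/mol barrier in free energy above the partners' complex. A single starting conformer underlies the barrier. The potential was built to copy ωB97M-V/def2-TZVPD.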